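Can you take me through this step, from what is drawn to what the calculation says about it?

Start with the groups around the reacting atoms in `O=[C:9]1[CH:6]=[C:5](c2ccccc2)[C@H:2]1c1cccnc1>>O=[C:9]=[CH:6]/[C:5](c1ccccc1)=[CH:2]/c1cccnc1`. On the left, C2 carries a hydrogen and a pyridine ring, attached through a ring carbon that has one further carbon between it and the ring nitrogen. Its neighbour C5 carries a phenyl ring, C6 carries a hydrogen, and C9 carries the carbonyl oxygen.

The step drawn here, read from left to right, is an electrocyclic ring opening of a cyclobutenone to a vinylketene.

The molecule on the left is a ketone whose carbonyl carbon belongs to a four-membered ring. Inside that ring, C9 has single bonds to C6 and to C2, C6 is joined to C5 by a double bond, and C5 is joined to C2 by a single bond. The molecule on the right is an open chain of the same four carbons, with the ketene unit, made up of the oxygen, C9 and C6, at one end and an alkene unit, made up of C5 and C2, at the other.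

Going from left to right, C9-C2 breaks, and this is the one connection between two atoms that is lost. No new bond joins two atoms that were apart on the left. C9-C6 rises to a double bond. C6-C5 drops to a single bond. C5-C2 rises to a double bond. C2 is the one stereocentre drawn on the left, and on the right it is a doubly bonded alkene carbon.

Reaction energies are differences between the minima at the two ends of the path; electronic energies in the gas phase are used throughout; both levels are run on one set of geometries, from B3LYP-D3(BJ)/def2-SVP. This step's reaction energy is 0.3 kcal/mol at B3LYP-D3(BJ)/def2-SVP and 2.3 kcal/mol at ωB97M-V/def2-TZVP: a shift of +2.0 kcal/mol. Within the class, over 127 counted steps, the same change of level shifts the reaction energy by +3.3 kcal/mol in the median, by +1.9 kcal/mol to +5.0 kcal/mol in eight of ten; this step, one of those counted, lies inside that span. For a further step of this class, the estimate of the reaction energy at ωB97M-V/def2-TZVP is the value at B3LYP-D3(BJ)/def2-SVP plus 3.3 kcal/mol; the margin is 1.7 kcal/mol (how far the span above reaches from its median); the margin tells how well the one level can stand in for the other in this class, not how accurate either is. Worked on this step, 0.3 kcal/mol plus 3.3 kcal/mol makes 3.6 kcal/mol; the value computed at ωB97M-V/def2-TZVP is 2.3 kcal/mol; 1.3 kcal/mol apart, inside the margin.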